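Note to self, start with the groups on the reacting atoms in `[CH2:5]=[S+:7][O-:3].C/[CH:1]=[CH:9]\c1cccc(C#N)c1>>C[C@H:1]1[O:3][S:7][CH2:5][C@H:9]1c1cccc(C#N)c1`. On the alkene, C1 carries the methyl group and C9 carries a benzene ring with a cyano group meta to the point of attachment; those two groups are drawn cis. On the other partner, C5 is a methylene end, S7 is the middle atom with a formal plus charge, and O3 is the terminal atom with a formal minus charge.

The step drawn here, read from left to right, is a 1,3-dipolar cycloaddition of a sulfine (a thiocarbonyl oxide) to an alkene.

Two bonds form: C5-C9 and O3-C1. C9-C1 drops to a single bond, and C5-S7 drops to a single bond as well. The product has a ring of five atoms, running C1, O3, S7, C5, C9, with the methyl group still on C1 and the benzene ring still on C9.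

In the calculation the saddle point is the exo one, and there the reacting atoms form a ring of five atoms. The saddle point and the minima on both sides were optimised at B3LYP-D3(BJ)/def2-SVP; every other level below is a single point on those geometries.

Open questions for these notes: how high is the barrier, what is the energy of the whole step, and how far do those two numbers differ from level to level?

Energies are given in electronic energy at B3LYP-D3(BJ)/def2-SVP in the gas phase, unless something else is named, and a barrier is counted from the separated molecules. Reference numbers next. The climb to the saddle point comes out as a 9.1 kcal/mol barrier in electronic energy above the separated molecules at B3LYP-D3(BJ)/def2-SVP in the gas phase. For the whole step, the calculation gives a -46.6 kcal/mol reaction energy in electronic energy between the separate, relaxed molecules of the two sides at B3LYP-D3(BJ)/def2-SVP in the gas phase.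

Now the two other levels that share the basis set of the geometries. The climb is a 17.7 kcal/mol barrier in electronic energy above the separated molecules at B3LYP/def2-SVP//B3LYP-D3(BJ)/def2-SVP in the gas phase. The whole step comes to a -38.3 kcal/mol reaction energy in electronic energy between the separate, relaxed molecules of the two sides at B3LYP/def2-SVP//B3LYP-D3(BJ)/def2-SVP in the gas phase. In electronic energy in the gas phase, the change from B3LYP-D3(BJ)/def2-SVP to B3LYP/def2-SVP//B3LYP-D3(BJ)/def2-SVP raises the barrier, counted from the separated molecules, by 8.6 kcal/mol.

On to the second of the pair. Here the climb is an 8.9 kcal/mol barrier in electronic energy above the separated molecules at PBE0-D3(BJ)/def2-SVP//B3LYP-D3(BJ)/def2-SVP in the gas phase. For the step, the entry is a -53.8 kcal/mol reaction energy in electronic energy between the separate, relaxed molecules of the two sides at PBE0-D3(BJ)/def2-SVP//B3LYP-D3(BJ)/def2-SVP in the gas phase. In electronic energy in the gas phase, the change from B3LYP-D3(BJ)/def2-SVP to PBE0-D3(BJ)/def2-SVP//B3LYP-D3(BJ)/def2-SVP moves the barrier, counted from the separated molecules, by 0.2 kcal/mol, which counts as about the same.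

Three levels remain, all with other basis sets: two that share one functional, then one with a different functional. Taking the pair in turn, the climb is a 16.2 kcal/mol barrier in electronic energy above the separated molecules at ωB97X-D/6-311+G(d,p)//B3LYP-D3(BJ)/def2-SVP in the gas phase. The whole step stands at a -45.9 kcal/mol reaction energy in electronic energy between the separate, relaxed molecules of the two sides at ωB97X-D/6-311+G(d,p)//B3LYP-D3(BJ)/def2-SVP in the gas phase. In electronic energy in the gas phase, the change from B3LYP-D3(BJ)/def2-SVP to ωB97X-D/6-311+G(d,p)//B3LYP-D3(BJ)/def2-SVP raises the barrier, counted from the separated molecules, by 7.1 kcal/mol.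

Same functional, next basis set. This time the climb is a 22.6 kcal/mol barrier in electronic energy above the separated molecules at ωB97X-D/def2-TZVP//B3LYP-D3(BJ)/def2-SVP in the gas phase. The step has a -34.4 kcal/mol reaction energy in electronic energy between the separate, relaxed molecules of the two sides at ωB97X-D/def2-TZVP//B3LYP-D3(BJ)/def2-SVP in the gas phase. In electronic energy in the gas phase, the change from B3LYP-D3(BJ)/def2-SVP to ωB97X-D/def2-TZVP//B3LYP-D3(BJ)/def2-SVP raises the barrier, counted from the separated molecules, by 13.5 kcal/mol.

Last entry in these notes. The climb reads as a 20.3 kcal/mol barrier in electronic energy above the separated molecules at ωB97M-V/def2-TZVP//B3LYP-D3(BJ)/def2-SVP in the gas phase. The whole step comes to a -38.2 kcal/mol reaction energy in electronic energy between the separate, relaxed molecules of the two sides at ωB97M-V/def2-TZVP//B3LYP-D3(BJ)/def2-SVP in the gas phase. In electronic energy in the gas phase, the change from B3LYP-D3(BJ)/def2-SVP to ωB97M-V/def2-TZVP//B3LYP-D3(BJ)/def2-SVP raises the barrier, counted from the separated molecules, by 11.2 kcal/mol.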